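Start with the groups you can read off the drawing, `C/[N:7]=[C:8](\N)[C:5](=[O:1])[NH:9]N>>C[N:7]([C:8](N)=[C:5]=[O:1])[NH:9]N`: N7 carries a methyl group and is double-bonded to C8, C8 carries an amino group, and C5 is a carbonyl carbon bearing O1. The bonds that change in this step: a nitrogen-nitrogen bond forms, a carbon-nitrogen bond breaks, a carbon-carbon single bond becomes a double bond and a carbon-nitrogen double bond becomes a single bond; the members of its class, steps that start from one molecule, drawn from a public data set and recomputed here, share this pattern. Of a structure only the changing bonds, and which of them have an atom in common, decide on membership; 9 non-hydrogen atoms is the largest member's size.

What is this molecule, then? You are looking at one open chain: an amidine unit around C8, joined through C5 to a hydrazide. Its nitrogen N9 is bonded to C5 and bears one hydrogen and a terminal amino group. And the product? It is a ketene of the same atoms, an isomer of the reactant.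

Which bonds change, and between which atoms? The N9-N7 bond forms and the N9-C5 bond breaks, which hands N9 from carbon to nitrogen. C5-C8 rises to a double bond, and C8-N7 drops to a single bond. Where are the reacting atoms at the saddle point? Four of the five labelled atoms, N7, C8, C5 and N9, form a ring there, and O1 lies outside it.

What is new in the product? N7 now bears the methyl group, C8 and N9, in a chain of three nitrogens. C5 bears two double bonds, to C8 and to O1, as the centre of the ketene.

In this class one molecule passes through the saddle point; its barriers here are measured from the minimum at the reactant end of the path, at B3LYP-D3(BJ)/def2-SVP, gas phase, on that level's own geometries and harmonic frequencies. Zero-point energy is what a molecule's vibrations keep at absolute zero; a barrier takes in its change from starting point to saddle point. With zero-point energy the barrier of this step reads 95.2 kcal/mol, in electronic energy 97.0 kcal/mol: they differ by the correction, -1.8 kcal/mol. Four in five of 56 counted steps of the class show a correction from -2.8 kcal/mol to -1.5 kcal/mol, median -2.1 kcal/mol; this step's correction lies inside that range. The rule to carry over: electronic barrier less 2.1 kcal/mol gives the barrier with zero-point energy, within 0.7 kcal/mol for at least four in five counted steps. The rule's answer for this step is 94.9 kcal/mol, the calculated barrier 95.2 kcal/mol; they part by 0.3 kcal/mol: inside the margin.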